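On the left of `CCC/[C:7]([CH3:4])=[CH:1]/[C:2](C)=[N:6]/C>>CCC[C:7](=[CH2:4])/[CH:1]=[C:2](/C)[NH:6]C`, C7 carries a propyl chain and the methyl group C4, and it is double-bonded to C1, which bears one hydrogen. C1 is joined to C2, which has a methyl group of its own and is double-bonded to N6. N6 carries a methyl group too. H4 is one of the three hydrogens on C4. On the right, C4 is a methylene end on C7, and N6 carries the former H4 as well as its methyl group.

As drawn, from left to right, this step is a [1,5] sigmatropic shift of hydrogen from a methyl group, cis to the imine carbon and facing the lone pair of nitrogen, to the nitrogen of a 1-azadiene, giving a dienamine.

Reading the two sides against each other, H4-C4 breaks and H4-N6 forms in the same step. C4-C7 and C1-C2 each rise to a double bond, while C7-C1 and C2-N6 each drop to a single bond. For someone who makes molecules, the plain questions are these. How high is the barrier for carrying H4 across to N6? And when a paper quotes that barrier, how far does the number depend on the level behind it?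

The saddle point and the minima on both sides were optimised at B3LYP-D3(BJ)/def2-SVP, and each other level here is a single point on those structures. The level is B3LYP-D3(BJ)/def2-SVP in the gas phase, the energies are given in electronic energy and a barrier is counted from the reactant at its lowest located minimum, unless something else is named.

The starting number for this step is a barrier of 22.8 kcal/mol above the reactant at its lowest located minimum, in electronic energy at B3LYP-D3(BJ)/def2-SVP in the gas phase. Changing the basis set alone leads to a barrier of 24.7 kcal/mol above the reactant at its lowest located minimum, in electronic energy at B3LYP-D3(BJ)/def2-TZVP//B3LYP-D3(BJ)/def2-SVP in the gas phase. Changing the functional alone, with the original basis set, leads to a barrier of 20.8 kcal/mol above the reactant at its lowest located minimum, in electronic energy at PBE0-D3(BJ)/def2-SVP//B3LYP-D3(BJ)/def2-SVP in the gas phase. The level that changes both functional and basis set gives a barrier of 26.3 kcal/mol above the reactant at its lowest located minimum, in electronic energy at M06-2X/6-311+G(d,p)//B3LYP-D3(BJ)/def2-SVP in the gas phase.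

What about the two ends of the step, the imine on the left and the dienamine `C=C(/C=C(/C)NC)CCC` on the right? The calculation has a 2.4 kcal/mol reaction energy between the reactant and the product, each at its lowest located minimum, in electronic energy at B3LYP-D3(BJ)/def2-SVP in the gas phase. The change of basis set brings a 2.7 kcal/mol reaction energy between the reactant and the product, each at its lowest located minimum, in electronic energy at B3LYP-D3(BJ)/def2-TZVP//B3LYP-D3(BJ)/def2-SVP in the gas phase. The change of functional brings a 2.0 kcal/mol reaction energy between the reactant and the product, each at its lowest located minimum, in electronic energy at PBE0-D3(BJ)/def2-SVP//B3LYP-D3(BJ)/def2-SVP in the gas phase. The level that changes both brings a 2.8 kcal/mol reaction energy between the reactant and the product, each at its lowest located minimum, in electronic energy at M06-2X/6-311+G(d,p)//B3LYP-D3(BJ)/def2-SVP in the gas phase.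

Back to the barrier, and how far each single point stands from the level of the optimisation. For the change of basis set, from B3LYP-D3(BJ)/def2-SVP to B3LYP-D3(BJ)/def2-TZVP//B3LYP-D3(BJ)/def2-SVP the barrier, counted from the reactant at its lowest located minimum, rises by 1.9 kcal/mol; both barriers are in electronic energy in the gas phase. For the change of functional, from B3LYP-D3(BJ)/def2-SVP to PBE0-D3(BJ)/def2-SVP//B3LYP-D3(BJ)/def2-SVP the barrier, counted from the reactant at its lowest located minimum, falls by 2.0 kcal/mol; both barriers are in electronic energy in the gas phase. And for the level that changes both, from B3LYP-D3(BJ)/def2-SVP to M06-2X/6-311+G(d,p)//B3LYP-D3(BJ)/def2-SVP the barrier, counted from the reactant at its lowest located minimum, rises by 3.5 kcal/mol; both barriers are in electronic energy in the gas phase.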